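How high is the barrier of this step, when one saddle point seems to carry several numbers?

Read the structures first: `N(c1ccccc1N)C(=O)/C=C/c1ccc(cc1)[C@@H]1[C@H](C[N:2](CC#N)C1)C(=O)Nc1ccc(cc1)Cl.[CH3:5][Cl:9]>>N#CC[N@+:2]1([CH3:5])C[C@H](C(=O)Nc2ccc(Cl)cc2)[C@@H](c2ccc(/C=C/C(=O)Nc3ccccc3N)cc2)C1.[Cl-:9]`. On the left, N2 is a ring nitrogen that bears a cyanomethyl group and two ring methylene groups, with no hydrogen on it. C5 is the methyl carbon of the chloromethane, with three hydrogens and Cl9 on it. On the right, N2 carries four carbons and a formal positive charge, and Cl9 stands alone as chloride. So N2-C5 forms and C5-Cl9 breaks.

What happens here is a substitution of halide by a tertiary amine.

How high does the saddle point lie? Does that height depend on the kind of energy quoted? And from where is it counted?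

Let us put numbers on it: gas-phase electronic energy is meant, measured from the separated molecules, unless said otherwise. The neural network potential OrbMol v2 yielded both geometries and energies.

Take the bare electronic energy. For the step as drawn the calculation shows a barrier of 31.9 kcal/mol in electronic energy above the isolated molecules. One initial conformer lies behind the barrier.

Now to free energy, with its low modes. The treatment of low modes after Grimme gives each vibration an entropy between that of a harmonic oscillator and that of a free rotor, the softer vibrations lying closer to the rotor, while zero-point energy and enthalpy stay harmonic. The barrier counted from the separate molecules rises by 13.0 kcal/mol once free energy (Grimme's treatment of low modes, 1 atm and 298 K) replaces electronic energy. This gives a barrier of 44.9 kcal/mol in free energy above the separated molecules.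

From where is the barrier counted? Beside the separate molecules stands the pair that the two partners form. For that pair the computed value is a barrier of 34.6 kcal/mol in electronic energy above the partners' complex. The electronic barrier is 2.7 kcal/mol higher from the two partners' complex than from the separated molecules. The free-energy counterpart is a barrier of 38.0 kcal/mol in free energy above the partners' complex. The potential was trained to match ωB97M-V with def2-TZVPD.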